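Student: In this ring closure between `[O-][N+]#CCl` and `C=C(C)C`, where on the path does the top of the barrier sit, and what do the two new bonds look like there?

Tutor: Let us start with what the drawings themselves tell us. In `Cl[C:7]#[N+:8][O-:3]` three atoms in a row take part: the carbon C7, the nitrogen N8 and the oxygen O3. C7 carries a chlorine atom and is drawn with a triple bond to N8. N8 bears a formal positive charge and O3 a formal negative one. In `C[C:5](C)=[CH2:4]` the reacting atoms are the two carbons of the double bond. C4 is a methylene end with two hydrogens. C5 carries two methyl groups.

Now look at the product, `C[C:5]1(C)[O:3][N:8]=[C:7](Cl)[CH2:4]1`. It is a ring of five atoms: C5, O3, N8, C7 and C4. Two bonds are new. C7-C4 forms, joining the chlorine-bearing carbon to the methylene end. O3-C5 forms, joining the oxygen to the carbon with the two methyl groups. Inside the partners, C7-N8 drops to a double bond, and C4-C5 drops to a single bond. In the transition state the reacting atoms form a ring of five atoms.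

That leaves your questions open. Where along the path does the transition state lie? How long are the two forming bonds at that place, and how high is the energy there? Does the path go through one stage or through several?

Two conventions are needed for the walk. On bonding, by bond order is meant the Wiberg bond order in the IAO basis. On energies, energies are given in electronic energy at B3LYP-D3(BJ)/def2-SVP in the gas phase, unless something else is named, and a barrier is counted from the complex of the two partners.

Begin at the top of the climb and watch the two gaps between the partners, the one from C7 to the methylene end and the one from O3 to the carbon with the methyl groups. In the calculation, at 22% of the stretch of the path in which the bonds change the electronic energy at B3LYP-D3(BJ)/def2-SVP in the gas phase is 9.8 kcal/mol above the complex of the two partners, with C7-C4 at 2.29 Å (bond order 0.23), O3-C5 at 2.55 Å (0.14). As for its place among the bond changes, judged by how far the bond changes have come, the transition state is early.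

The height of that point is the barrier itself: the path has a 9.8 kcal/mol barrier in electronic energy above the complex of the two partners at B3LYP-D3(BJ)/def2-SVP in the gas phase. A second energy evaluation on the same geometries yields a 12.7 kcal/mol barrier in electronic energy above the complex of the two partners at ωB97M-V/def2-TZVP//B3LYP-D3(BJ)/def2-SVP in the gas phase.

On your question about stages, the path has a single stage.

Next, move on toward the product side and look again at the same two contacts, and at where the energy now stands relative to the complex. The computed path shows that at 73% of the stretch of the path in which the bonds change the electronic energy at B3LYP-D3(BJ)/def2-SVP in the gas phase is 22.0 kcal/mol below the complex of the two partners, with C7-C4 at 1.62 Å (bond order 0.91), O3-C5 at 2.03 Å (0.59).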